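On seeing the structures, the forecaster thought of an oxygen transfer from the peracid to the double bond in one event. The drawn reaction is `CC[C:3](C(=O)OC)=[CH2:5].C[C:8](=[O:10])[O:2][OH:1]>>CC[C@@:3]1(C(=O)OC)[CH2:5][O:1]1.C[C:8]([OH:10])=[O:2]`. In it C5-O1 and C3-O1 form and close the three-membered ring of the product, O1-O2 breaks, and H1 leaves O1 as O1-H1 breaks while H1-O10 forms, giving acetic acid beside the epoxide. C3 carries an ethyl group and a methyl ester group; C5 is a methylene end.

The forecaster reasoned that the ester group would draw electron density out of the double bond, so that the alkene should meet the incoming oxygen less readily than a plain alkyl alkene. The ethyl group was expected to make up for part of this. The forecaster judged the s-trans arrangement to be the less comfortable one for passing H1 across, which should add to the barrier. The barrier was accordingly expected to stand above that of an ordinary olefin. As to geometry, the forecaster argued that O1 should lean toward the open methylene carbon C5, since C3 would have to carry two substituents and the pull of the ester group. The contact to C5 was expected to be the shorter of the two and the contact to C3 the longer. The forecaster pictured the oxygen-oxygen bond as only partly stretched and H1 as still largely on O1, and it reasoned that the transition state should therefore be central.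

Turning to the calculation, the names come first: partner A is `[CH2:5]=[C:3](CC)C(=O)OC`, which bears C3 and C5, and partner B is `C[C:8](=[O:10])[O:2][OH:1]`, which bears O1, O2, C8, H1 and O10. The saddle point, with the ester carbonyl group s-trans to the reacting double bond, is characterised by a single imaginary frequency of 445i cm-1. At the methylene carbon the optimised structure has a C5-O1 distance of 1.95 Å at the transition state. The forecast of 2.04 Å for C5-O1 came out 0.09 Å too long, which counts as a hit. At the substituted carbon the same structure shows a C3-O1 distance of 2.16 Å. For this second contact, the forecast of 2.30 Å for C3-O1 came out 0.14 Å too long, which counts as a hit. Within partner B the geometry has an O1-O2 distance of 1.85 Å, set against an O1-O2 distance of 1.43 Å at the reactant end of the path. The hydrogen is placed by the comparison that H1-O10 at the transition state, 1.61 Å, is longer than O1-H1, 1.02 Å.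

How far each bond has come is a question of bond order, and here by bond order is meant the Wiberg bond order in the IAO basis, by charge the IAO charge, at B3LYP-D3(BJ)/def2-SVP. For the peroxide bond, O1-O2 stands at 49% of its change in bond order at the transition state. For the two ring bonds, C5-O1 stands at 42% of its change in bond order, and C3-O1 stands at 28% of its change in bond order. For the hydrogen transfer, H1-O10 stands at 12% of its change in bond order, and at the transition state, H1-O10 and O1-H1 are about equally far along. Over the whole set, the several forming and breaking bonds have made 28% of their change in bond order on average at the transition state. On the position of the saddle point along the path, the blind forecast that the transition state would be central does not hold: this is an early transition state.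

What remains is the height of the saddle point. By convention, barriers are counted from the separated molecules; unless something else is named they are given in electronic energy, in the gas phase, at PBE0-D3(BJ)/def2-SVP//B3LYP-D3(BJ)/def2-SVP. At the level of the geometry itself the climb comes out as a barrier of 11.6 kcal/mol in electronic energy above the separated molecules at B3LYP-D3(BJ)/def2-SVP in the gas phase. A split of that number into its parts is available: the 2.9 kcal/mol of electronic energy to distort partner A, the 28.4 kcal/mol of electronic energy to distort partner B and the electronic interaction energy of -19.7 kcal/mol between them add up to the barrier of 11.6 kcal/mol in electronic energy above the separated molecules at B3LYP-D3(BJ)/def2-SVP in the gas phase. The single-point energy on the same geometry yields a barrier of 15.3 kcal/mol in electronic energy above the separated molecules at PBE0-D3(BJ)/def2-SVP//B3LYP-D3(BJ)/def2-SVP in the gas phase. The blind forecast of 22.0 kcal/mol for the barrier in electronic energy above the separated molecules at PBE0-D3(BJ)/def2-SVP//B3LYP-D3(BJ)/def2-SVP in the gas phase came out 6.7 kcal/mol too high.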